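`C/[CH:9]=[CH:1]\[CH:7]=[CH2:8].COC(=O)C[CH:4]=[O:5]`

Two of the four atoms at the ends of the reacting units carry a substituent. On the diene, C9 bears a methyl group and C8 is an unsubstituted methylene end, with C7 and C1 between them. On the carbonyl partner, C4 is an aldehyde carbon bearing a methylene group, and that methylene group is attached to a methyl ester; O5 is the aldehyde oxygen. The step is drawn as `C/[CH:9]=[CH:1]\[CH:7]=[CH2:8].COC(=O)C[CH:4]=[O:5]>>COC(=O)C[C@H:4]1[CH2:8][CH:7]=[CH:1][C@H:9](C)[O:5]1`. The step drawn here, read from left to right, is a hetero-Diels-Alder reaction of a diene with a heterodienophile.

Reading the drawing, two bonds form, C8-C4 and C9-O5, and they close a six-membered ring that holds O5, with the methyl group on C9 and the ester-bearing chain on C4. C4-O5 drops to a single bond, C8-C7 drops to a single bond, C1-C9 drops to a single bond, and C7-C1 rises to a double bond.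

The saddle point and the minima on both sides were optimised at B3LYP-D3(BJ)/def2-SVP. This transition state is endo, and at the saddle point the reacting atoms form a ring of six atoms. Every other level in this discussion is a single point on those structures. Two matters stay open. How high is the barrier at the level of the geometry, and what reaction energy goes with it? And how far do both numbers differ at the other levels?

Unless the sentence names something else, read every energy as electronic energy at B3LYP-D3(BJ)/def2-SVP in the gas phase and every barrier as measured from the separated molecules. For the step at hand, the calculation arrives at a barrier that comes to 19.8 kcal/mol above the separated molecules, in electronic energy at B3LYP-D3(BJ)/def2-SVP in the gas phase. The closed ring comes with a -30.0 kcal/mol reaction energy between the separate, relaxed molecules of the two sides, in electronic energy at B3LYP-D3(BJ)/def2-SVP in the gas phase.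

Next comes the single point that keeps the basis set of the geometry's own level, which gives a barrier that comes to 23.8 kcal/mol above the separated molecules, in electronic energy at ωB97X-D/def2-SVP//B3LYP-D3(BJ)/def2-SVP in the gas phase. On these structures the two sides of the drawing are separated by a -35.5 kcal/mol reaction energy between the separate, relaxed molecules of the two sides, in electronic energy at ωB97X-D/def2-SVP//B3LYP-D3(BJ)/def2-SVP in the gas phase. In electronic energy in the gas phase, the change from B3LYP-D3(BJ)/def2-SVP to ωB97X-D/def2-SVP//B3LYP-D3(BJ)/def2-SVP raises the barrier, counted from the separated molecules, by 4.0 kcal/mol.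

The next single point keeps that functional and takes another basis set, giving a barrier that comes to 27.6 kcal/mol above the separated molecules, in electronic energy at ωB97X-D/def2-TZVP//B3LYP-D3(BJ)/def2-SVP in the gas phase. The two sides there are separated by a -28.5 kcal/mol reaction energy between the separate, relaxed molecules of the two sides, in electronic energy at ωB97X-D/def2-TZVP//B3LYP-D3(BJ)/def2-SVP in the gas phase. In electronic energy in the gas phase, the change from B3LYP-D3(BJ)/def2-SVP to ωB97X-D/def2-TZVP//B3LYP-D3(BJ)/def2-SVP raises the barrier, counted from the separated molecules, by 7.8 kcal/mol.

The last single point keeps this basis set and takes another functional, giving a barrier that comes to 25.9 kcal/mol above the separated molecules, in electronic energy at M06-2X/def2-TZVP//B3LYP-D3(BJ)/def2-SVP in the gas phase. With it goes a -30.9 kcal/mol reaction energy between the separate, relaxed molecules of the two sides, in electronic energy at M06-2X/def2-TZVP//B3LYP-D3(BJ)/def2-SVP in the gas phase. In electronic energy in the gas phase, the change from B3LYP-D3(BJ)/def2-SVP to M06-2X/def2-TZVP//B3LYP-D3(BJ)/def2-SVP raises the barrier, counted from the separated molecules, by 6.1 kcal/mol.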